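The bonds to be made and broken are read from the reaction as drawn: `C/[N+:4]([CH2-:7])=[CH:2]\c1ccc(F)cc1.Br[C:1]#[CH:3]>>C[N:4]1[CH2:7][CH:3]=[C:1](Br)[C@H:2]1c1ccc(F)cc1`. The step drawn here, read from left to right, is a 1,3-dipolar cycloaddition of an azomethine ylide to an alkyne. On the left stand two molecules. The azomethine ylide `C/[N+:4]([CH2-:7])=[CH:2]\c1ccc(F)cc1` joins C7, N4 and C2 in a row, with a formal positive charge on N4 and a formal negative charge on C7, the methylene end. N4 also carries a methyl group and is joined to C2 by a double bond. C2 bears one hydrogen and a para-fluorophenyl group. The alkyne `Br[C:1]#[CH:3]` is bromoacetylene: C1 carries the bromine, C3 carries the hydrogen, and a triple bond joins them. On the right stands one molecule, `C[N:4]1[CH2:7][CH:3]=[C:1](Br)[C@H:2]1c1ccc(F)cc1`, a neutral dihydropyrrole whose five-membered ring runs N4, C2, C1, C3, C7. Two bonds are new, C2-C1 and C7-C3. No bond is lost outright: C2-N4 drops to a single bond, and C1-C3, triple in the alkyne, is the double bond of the ring. The new C7-C3 bond ties the methylene end to the hydrogen-bearing alkyne carbon. The new C2-C1 bond ties the aryl-bearing carbon to the bromine-bearing carbon, and C2 is a stereocentre, drawn with one configuration. The energies are electronic, in the gas phase; reaction energies are differences between the separate, relaxed molecules of the two sides; the geometries come from B3LYP-D3(BJ)/def2-SVP and stay the same at both levels. This step's reaction energy is -92.0 kcal/mol at B3LYP-D3(BJ)/def2-SVP and -85.5 kcal/mol at B3LYP-D3(BJ)/def2-TZVP; the shift is +6.5 kcal/mol. In this class, with 482 steps counted, the median shift is +7.2 kcal/mol and eight of ten fall between +5.8 kcal/mol and +8.2 kcal/mol; among those counted, this step lies inside that span. For a further step in this class, its reaction energy at B3LYP-D3(BJ)/def2-SVP plus 7.2 kcal/mol stands for the one at B3LYP-D3(BJ)/def2-TZVP, allowing 1.4 kcal/mol (how far that span reaches from its median); the margin is on the shift between the two levels alone, not on how accurate either level is. This step by the rule: -92.0 kcal/mol plus 7.2 kcal/mol comes to -84.8 kcal/mol; at B3LYP-D3(BJ)/def2-TZVP the calculation gives -85.5 kcal/mol; the two values lie 0.7 kcal/mol apart, inside the margin. With the geometries unchanged, a better level, ωB97M-V/def2-TZVP, gives this step a reaction energy of -97.1 kcal/mol.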